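`CC(C)Cc1cccc[c:7]1-[c:2]1[n:4][o:5][c:8](=O)[o:3]1`

A: Start with the aryl side. C7 is a carbon of a benzene ring, and the ring carbon next to it carries an isobutyl group. C7 is also bonded to C2, which belongs to a second ring made up of C2, N4, O5, C8 and O3. C2 holds N4 and O3, N4 is bonded to O5, and C8 carries a carbonyl oxygen as well as O5 and O3. The step as drawn is `CC(C)Cc1cccc[c:7]1-[c:2]1[n:4][o:5][c:8](=O)[o:3]1>>CC(C)Cc1cccc[c:7]1[N:4]=[C:2]=[O:3].O=[C:8]=[O:5]`.

B: Which bonds does that drawing ask to change?

A: C7-N4 forms, while C7-C2, N4-O5 and C8-O3 break. C2-O3 rises to a double bond, and O5-C8 rises to a double bond in the carbon dioxide that leaves.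

As drawn, from left to right, this step is a loss of carbon dioxide from a dioxazolone to an isocyanate (the Lossen type).

B: Where do the geometries come from, and how high is the saddle point? How far does that number differ from level to level?

A: The saddle point and the minima on both sides were optimised at B3LYP-D3(BJ)/def2-SVP, and every other level is a single point on those geometries. As for the convention, the level is B3LYP-D3(BJ)/def2-SVP in the gas phase and the energies are given in electronic energy, unless something else is named; a barrier is counted from the reactant at its lowest located minimum. For this aryl compound, the calculation finds a barrier of 39.2 kcal/mol in electronic energy above the reactant at its lowest located minimum at B3LYP-D3(BJ)/def2-SVP in the gas phase. Next comes a barrier of 39.7 kcal/mol in electronic energy above the reactant at its lowest located minimum at B3LYP/def2-SVP//B3LYP-D3(BJ)/def2-SVP in the gas phase. With the other basis set, the saddle point stands at a barrier of 38.7 kcal/mol in electronic energy above the reactant at its lowest located minimum at B3LYP/6-31G(d)//B3LYP-D3(BJ)/def2-SVP in the gas phase.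

B: And the two sides of the step, taken as separate molecules?

A: The isocyanate and carbon dioxide stand against the reactant with a reaction energy in electronic energy between the separate, relaxed molecules of the two sides at B3LYP-D3(BJ)/def2-SVP in the gas phase that comes to -42.4 kcal/mol. Beside it comes a reaction energy in electronic energy between the separate, relaxed molecules of the two sides at B3LYP/def2-SVP//B3LYP-D3(BJ)/def2-SVP in the gas phase that comes to -45.6 kcal/mol. The remaining level brings a reaction energy in electronic energy between the separate, relaxed molecules of the two sides at B3LYP/6-31G(d)//B3LYP-D3(BJ)/def2-SVP in the gas phase that comes to -40.5 kcal/mol.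

B: Back to the barrier. What does the dispersion term do to it, and what is the shift for the other basis set?

A: At B3LYP-D3(BJ)/def2-SVP, in electronic energy, the D3(BJ) dispersion term moves the barrier, counted from the reactant at its lowest located minimum, by 0.5 kcal/mol, which counts as about the same.

B: And the other basis set?

A: In electronic energy in the gas phase, the change from B3LYP-D3(BJ)/def2-SVP to B3LYP/6-31G(d)//B3LYP-D3(BJ)/def2-SVP moves the barrier, counted from the reactant at its lowest located minimum, by 0.5 kcal/mol, which counts as about the same (this shift includes the effect of dropping the dispersion correction).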